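Which bonds change in this sulfur ring, and what sits at the atoms that react?

Start with what the drawing shows, `CC(C)C[C:6]1=[CH:9][S:8][C:3](C)(C)[CH:7]=[CH:5]1>>CC(C)C/[C:6]([CH:9]=[S:8])=[CH:5]/[CH:7]=[C:3](C)C`: two methyl groups sit on C3, and an isobutyl group sits on C6. The step drawn here, read from left to right, is a six-electron ring opening of a 2H-thiopyran, in which the bond from sulfur to the saturated ring carbon breaks, to an open-chain thiocarbonyl compound with a cis middle double bond.

On the left stands a six-membered ring of five carbons and one sulfur, with two carbon-carbon double bonds. Those double bonds are C6-C9 and C7-C5. S8 lies between C3 and C9. C3 and C6 carry no hydrogen, while C9, C7 and C5 carry one hydrogen each.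

On the right stands an open chain running S8, C9, C6, C5, C7, C3, with S8 and C3 at its two ends. No pair of atoms is newly joined on this side, and S8-C3 is lost. S8-C9 rises to a double bond, which leaves S8 bonded to C9 alone. C3-C7 rises to a double bond, which leaves C3 with C7 and its two methyl groups as partners. C5-C6 rises to a double bond. C7-C5 drops to a single bond, and C6-C9 drops to a single bond.

By reaction energy is meant the difference between the reactant and the product, each at its lowest located minimum; the geometries come from B3LYP-D3(BJ)/def2-SVP and stay the same at both levels; all energies are electronic energies in the gas phase. This step's reaction energy reads 6.9 kcal/mol at B3LYP/def2-SVP and 10.6 kcal/mol at B3LYP-D3(BJ)/def2-SVP; that is a shift of +3.7 kcal/mol. Over 290 counted steps of this class, the median shift is +2.7 kcal/mol, with eight of ten between +1.4 kcal/mol and +4.0 kcal/mol; this step is among those counted and lies inside that span. With a further step of this class in hand, the estimate of the reaction energy at B3LYP-D3(BJ)/def2-SVP is the value at B3LYP/def2-SVP plus 2.7 kcal/mol; 1.3 kcal/mol is the margin (how far that span reaches from its median); the margin tells how well the one level can stand in for the other in this class, not how accurate either is. Worked on this step, 6.9 kcal/mol plus 2.7 kcal/mol makes 9.6 kcal/mol; the calculation at B3LYP-D3(BJ)/def2-SVP has 10.6 kcal/mol, 1.0 kcal/mol away, inside the margin.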